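`C/[C:4](=[CH:9]\N)[C:3](C)(O)[NH2:8]`

C3 carries a methyl group, a hydroxyl group and the amino nitrogen N8. Its neighbour C4 carries a methyl group and is double-bonded to C9, and C9 carries a hydrogen and a second amino group. The step as drawn is `C/[C:4](=[CH:9]\N)[C:3](C)(O)[NH2:8]>>C/[C:4]([CH:9](N)[NH2:8])=[C:3](/C)O`. N8 has to leave C3 and land on C9: N8-C9 forms and C3-N8 breaks, while C4-C9 drops to a single bond and C3-C4 rises to a double bond. On the right-hand side, C9 bears two amino groups, and the hydroxyl group sits on a carbon of the new double bond.

The forecaster reasoned that the hydroxyl group on C3 would help carry positive charge as C3-N8 stretched, and that the same charge would spread across C4-C9 onto the amino nitrogen on C9. It pictured the leaving nitrogen as partly anionic and ready to swing over. C9 should attract N8 only once charge had drained toward it, so the forecaster expected C3-N8 to give way ahead of the N8-C9 closure. The forecaster assumed that a full ion pair could not separate, and that N8 would stay within bonding range throughout. That should make the path a single stage with no intermediate. The forecaster argued that moving a group with a lone pair across a three-carbon unit would be costly in itself, and that the barrier should carry that cost. The forecaster judged that the transition state would sit roughly midway, with C3-N8 largely broken and N8-C9 only partly formed.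

Now to the calculation. Unless something else is named, an energy here is an electronic energy at B3LYP-D3(BJ)/def2-SVP in the gas phase, and a barrier is counted from the minimum at the reactant end of the path. The charges are IAO charges and the bond orders are of Wiberg's kind, in the IAO basis.

Watch N8 and its two partners, C3 and C9: at 25% of the stretch of the path in which the bonds change the electronic energy at B3LYP-D3(BJ)/def2-SVP in the gas phase is 49.7 kcal/mol above the minimum at the reactant end of the path, with N8-C9 at 2.50 Å (bond order 0.10), C3-N8 at 2.00 Å (0.69).

Do the two bonds on N8 change at once, or one after the other? C3-N8 is half changed at 39% of the stretch of the path in which the bonds change, and N8-C9 is half changed at 62% of that stretch. On the sequence: the blind forecast that C3-N8 would change before N8-C9 along the path holds: along the path N8-C9 lags behind C3-N8. The forecast that the path would run in one stage holds: along the path the bonds change in one stage.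

Where does the transition state lie? The transition state comes at 52% of the stretch of the path in which the bonds change. As to its place on the way, the blind forecast that the transition state would be central holds: the two forming and breaking bonds have made 52% of their change in bond order at the transition state, on average: by that measure (under 40% early, over 60% late) it is central; where it lies on the way, in per cent of the stretch, is another measure.

For the height of the saddle point, the calculation gives a barrier in electronic energy above the minimum at the reactant end of the path at ωB97M-V/def2-TZVP//B3LYP-D3(BJ)/def2-SVP in the gas phase that comes to 69.0 kcal/mol. The path's own profile has a barrier in electronic energy above the minimum at the reactant end of the path at B3LYP-D3(BJ)/def2-SVP in the gas phase that comes to 65.0 kcal/mol. The blind forecast of 42.0 kcal/mol for the barrier in electronic energy above the minimum at the reactant end of the path at B3LYP-D3(BJ)/def2-SVP in the gas phase was 23.0 kcal/mol too low.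

Back at N8 and its two partners, at 52% of the stretch of the path in which the bonds change the electronic energy at B3LYP-D3(BJ)/def2-SVP in the gas phase is 65.0 kcal/mol above the minimum at the reactant end of the path, with N8-C9 at 2.32 Å (bond order 0.35), C3-N8 at 2.34 Å (0.32). Finally, the point at 52% of that stretch is not the path's end: its energy stands 57.3 kcal/mol above the minimum at the product end of the path. The whole step carries a reaction energy of 7.7 kcal/mol in electronic energy between the minima at the two ends of the path at B3LYP-D3(BJ)/def2-SVP in the gas phase.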